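`[CH:8]#[N+:9][NH-:5].CC/[CH:4]=[CH:2]/[N+](=O)[O-]`

Which atoms of the two molecules join in the step below, which bonds change, and what margin belongs on a further step of its class?

An ethyl group sits on C4 and a nitro group on C2 of the alkene, with one hydrogen on each of these carbons, while the other molecule carries one hydrogen on C8 and one on N5: `[CH:8]#[N+:9][NH-:5].CC/[CH:4]=[CH:2]/[N+](=O)[O-]>>CC[C@@H:4]1[CH:8]=[N:9][NH:5][C@H:2]1[N+](=O)[O-]`. The step drawn here, read from left to right, is a 1,3-dipolar cycloaddition of a nitrile imine to an alkene. The left side holds two separate molecules. The nitrile imine is an open chain of three heavy atoms, C8, N9 and N5, with a triple bond C8-N9, a formal positive charge on N9 and a formal negative charge on N5. The alkene has a double bond C4-C2, drawn trans, with the ethyl and nitro groups at its two ends. The right side holds one molecule, a ring of five atoms with three carbons and two adjacent nitrogens. C8-C4 forms, joining the carbon end of the nitrile imine to the ethyl-bearing carbon. N5-C2 forms, joining the nitrogen end to the nitro-bearing carbon. C4-C2 drops to a single bond. C8-N9 is a double bond in the product, and the formal charges on N9 and N5 are gone. No pair of bonded atoms comes apart. In the product, C4 and C2 are stereocentres, each drawn with a defined configuration.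

Both levels are run on one set of geometries, from B3LYP-D3(BJ)/def2-SVP; each reaction energy is taken between the separate, relaxed molecules of the two sides; electronic energies in the gas phase are used throughout. The reaction energy of this step is -58.6 kcal/mol at B3LYP/def2-SVP, -65.3 kcal/mol at B3LYP-D3(BJ)/def2-SVP, a shift of -6.7 kcal/mol. Among the 323 steps counted for this class, the shift has a median of -7.1 kcal/mol, eight of ten from -9.2 kcal/mol to -5.6 kcal/mol; this step is among those counted and lies inside that span. As to a further step of the class, the estimate of the reaction energy at B3LYP-D3(BJ)/def2-SVP is the value at B3LYP/def2-SVP less 7.1 kcal/mol, usually to within 2.1 kcal/mol, that span's farthest reach from its median; such a margin covers the move from one level to the other and says nothing of the error left at the second. Worked on this step, -58.6 kcal/mol less 7.1 kcal/mol makes -65.7 kcal/mol, where B3LYP-D3(BJ)/def2-SVP gives -65.3 kcal/mol, a gap of 0.4 kcal/mol, inside the margin.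

How often such an estimate holds was counted on some computed cases of the class; for further cases it may hold less often.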